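`[Au+:1]<-1(<-[P:4](c2ccccc2)(C)C)<-[C:2](c2c([NH2:6])c(cc(c2)/C=C/C(=O)OCCCc2ccc(O)cc2)[O:3]C)#[C:7]1C`

Both sides of this step keep the bond P4-Au1, the methoxy group at O3 and the ester arm that ends in a phenol ring. Here is the step: `[Au+:1]<-1(<-[P:4](c2ccccc2)(C)C)<-[C:2](c2c([NH2:6])c(cc(c2)/C=C/C(=O)OCCCc2ccc(O)cc2)[O:3]C)#[C:7]1C>>[Au:1](<-[P:4](c1ccccc1)(C)C)[C:2]1=[C:7]([NH2+:6]c2c1cc(/C=C/C(OCCCc1ccc(O)cc1)=O)cc2[O:3]C)C`. Both geometries and energies rest on the neural network potential OrbMol v2. The ligands on Au1 at the start include dimethylphenylphosphine. Au1 also holds the alkyne side-on through C2 and C7. C2 carries the aryl ring, and C7 carries a methyl group. On that aryl ring, N6 sits on the carbon next to the one bonded to C2, and O3 sits on the following carbon. The alkene of the ester arm hangs from the same ring. What happens here is the closure of a five-membered ring by a neighbouring heteroatom on a gold-bound alkyne. As the drawing has it, C7-N6 forms while Au1-C7 breaks. The new ring holds C2, C7, N6 and two carbons of the aryl ring, and Au1 ends up bonded to C2 and P4. At the end, N6 holds H6 and a second hydrogen and is drawn as an ammonium.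

The forecaster saw the structures, the type of step, the method and a remark on the start, but no number. The forecaster took the phosphine as a compact, fairly strong donor that left the cationic gold a little less electrophilic than a phosphite would, yet still able to pull density from the alkyne, and judged it no obstacle, with attack coming on the face opposite gold. It read N6 as a weakened nucleophile: an aniline nitrogen with its lone pair partly spread into the ring, further drained by the cinnamate-type ester, while O3 withdrew a little by induction and offered a weak contact to the growing ammonium. The methyl on C7 seemed to polarise the alkyne toward positive character at C7, helping attack there for a small steric price. The forecaster judged the reach of N6 across to C7 over a bent alkyne to be strained, and it expected a barrier of middling height. For the end, the forecaster set the lost aniline conjugation, with the charge on a non-aromatic ammonium nitrogen, against a strong gold-vinyl sigma bond and a new carbon-nitrogen bond; with no base to take the proton, it let these roughly cancel and committed to a step between neutral and slightly uphill. It reasoned that such a step called for a somewhat late saddle point, with gold already slipped toward C2.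

Only this step of the cycle was computed. The complex bears a single positive charge, and no counterion was included. OrbMol v2 approximates ωB97M-V/def2-TZVPD; a small network taught at that level on similar steps corrected the electronic energies. The electronic energies hold no zero-point energy. Counting starts at the starting form, in gas-phase electronic energy, if nothing else is said. The step takes a climb of 14.4 kcal/mol in electronic energy to the saddle point. The barrier comes from a single initial conformer. Alongside it stands a free energy barrier of 15.1 kcal/mol at 298 K and one atmosphere (Grimme's treatment of low modes). Thermal terms were taken from the potential without the correction. The end lies 6.8 kcal/mol below the start in electronic energy. In free energy at 298 K the end lies at -2.3 kcal/mol against the start. The end then faces a barrier of 21.2 kcal/mol in electronic energy for the way back. The forecast of 14.0 kcal/mol for the barrier in electronic energy proved 0.4 kcal/mol too low. The guess of 2.0 kcal/mol for the end minus the start in electronic energy turned out 8.8 kcal/mol too high.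

Now the geometry. At the saddle point C7-N6 is 2.34 Å, at the end 1.52 Å. At the start Au1-C7 is 2.29 Å, at the saddle point 2.86 Å, at the end 3.16 Å. Au1-C2 stands at 2.11 Å at the transition state, against 2.28 Å at the start and 2.06 Å at the end. At the saddle point C2-C7 is 1.26 Å; it is 1.23 Å at the start and 1.33 Å at the end. At the saddle point the angle Au1-C2-C7 comes to 114°; it is 75° at the start and 136° at the end. The distance H6···O3 runs from 2.2 Å through 2.6 Å at the saddle point to 2.9 Å. The guess for C7-N6 at the transition state, 2.00 Å, lay 0.34 Å too short. The guess of 2.62 Å for Au1-C7 in the transition state lay 0.24 Å too short.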